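`O=c1o[c:4](C(F)(F)F)[cH:1][cH:3][cH:8]1.FC(F)(F)[C:5]#[CH:9]`

Right, what do I have in front of me? C4 carries a trifluoromethyl group and is bonded to the ring oxygen. C8 carries a hydrogen and stands next to the carbonyl carbon. On the alkyne, C5 carries the second trifluoromethyl group and C9 carries a hydrogen. The step as drawn is `O=c1o[c:4](C(F)(F)F)[cH:1][cH:3][cH:8]1.FC(F)(F)[C:5]#[CH:9]>>O=C1O[C@:4]2(C(F)(F)F)[CH:1]=[CH:3][C@H:8]1[C:5](C(F)(F)F)=[CH:9]2`. The step drawn here, read from left to right, is a Diels-Alder reaction of a 2-pyrone with an alkyne.

Now I read the bonds. C8-C5 forms. C4-C9 forms. C3-C1 rises to a double bond. C1-C4 drops to a single bond, and so does C8-C3. The triple bond C5-C9 is a double bond in the drawn product. The lactone stays as a bridge between C4 and C8. I have my bonds, and I move on.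

What would one expect from these structures? The forecaster expected a path in one stage. The forecaster argued that both partners were electron-poor. It reasoned that neither partner would donate well, and it expected the poor orbital match to cost energy at the barrier. The forecaster mistakenly thought that the ring oxygen would make C4 the nucleophilic terminus, though a π donor on C4 makes the far terminus, C8, the nucleophilic one. It reasoned that the trifluoromethyl group on C5 would make C9 the electrophilic site. It expected C4-C9 to change before C8-C5. The forecaster judged that the transition state would be central, and it reasoned that the reaction energy and the barrier pointed that way.

Now I turn to the calculation. Energies are given in electronic energy at B3LYP-D3(BJ)/def2-SVP in the gas phase, unless something else is named, and a barrier is counted from the complex of the two partners. The bond orders are of Wiberg's kind, in the IAO basis.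

I look at C8-C5 and C4-C9. At 4% of the stretch of the path in which the bonds change the electronic energy at B3LYP-D3(BJ)/def2-SVP in the gas phase is 13.8 kcal/mol above the complex of the two partners, with C8-C5 at 2.66 Å (bond order 0.06), C4-C9 at 2.58 Å (0.06).

Where does the transition state lie? The transition state lies at 40% of the stretch of the path in which the bonds change. The blind forecast that the transition state would be central does not hold: the two forming bonds have made 31% of their change in bond order at the transition state, on average: by that measure (under 40% early, over 60% late) it is early; where it lies on the way, in per cent of the stretch, is another measure.

How high is that transition state? The calculation finds a barrier in electronic energy above the complex of the two partners at ωB97M-V/def2-TZVP//B3LYP-D3(BJ)/def2-SVP in the gas phase that comes to 24.6 kcal/mol. Beside it I place a barrier in electronic energy above the complex of the two partners at B3LYP-D3(BJ)/def2-SVP in the gas phase that comes to 22.5 kcal/mol. The blind forecast of 27.0 kcal/mol for the barrier in electronic energy above the complex of the two partners at B3LYP-D3(BJ)/def2-SVP in the gas phase was 4.5 kcal/mol too high.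

Do C8-C5 and C4-C9 change together or one after the other? The blind forecast that C4-C9 would change before C8-C5 along the path does not hold: along the path C4-C9 and C8-C5 change together. C8-C5 reaches half of its change at 54% of the stretch of the path in which the bonds change, and C4-C9 reaches half of its change at 52% of that stretch.

Then the shape of the path. The blind forecast that the path would run in one stage holds: the path has a single stage.

Now I read C8-C5 and C4-C9 again. At 75% of the stretch of the path in which the bonds change the electronic energy at B3LYP-D3(BJ)/def2-SVP in the gas phase is 0.8 kcal/mol above the complex of the two partners, with C8-C5 at 1.88 Å (bond order 0.76), C4-C9 at 1.86 Å (0.78). The point at 75% of that stretch is not the path's end: its energy stands 38.6 kcal/mol above the minimum at the product end of the path. The step has a reaction energy of -37.8 kcal/mol in electronic energy between the minima at the two ends of the path at B3LYP-D3(BJ)/def2-SVP in the gas phase.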